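The question is which bonds change in the step `CC(=O)[N-:8][N+:6](C)=[CH2:3].Cl[C:9]#[CH:4]>>CC(=O)[N:8]1[N:6](C)[CH2:3][CH:4]=[C:9]1Cl` and what barrier the calculation gives for it. In `[CH2:3]=[N+:6](C)[N-:8]C(C)=O` an acetyl group sits on N8, the nitrogen with the formal negative charge. Its neighbour N6 bears a methyl group and the formal positive charge, and N6 is double-bonded to C3, a methylene end with two hydrogens. In `[CH:4]#[C:9]Cl` a chlorine atom sits on C9, and C4, at the other end of the triple bond, bears one hydrogen. The step drawn here, read from left to right, is a 1,3-dipolar cycloaddition of an azomethine imine to an alkyne.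

The reacting atoms of the azomethine imine are a chain of three, N8, N6 and C3, with N8 and C3 at its ends. Those of the alkyne are the pair C4 and C9. Two bonds form, and each joins an end of the chain to one alkyne carbon. C3-C4 is a new carbon-carbon bond: it ties the methylene end to the carbon that bears hydrogen. N8-C9 is a new carbon-nitrogen bond: it ties the nitrogen that bears the acetyl group to the carbon that bears chlorine. C3-N6 drops to a single bond. C4-C9, a triple bond in `C#CCl`, is a double bond as drawn in the product. The acetyl and methyl groups stay on their nitrogen atoms, and the chlorine atom stays on its carbon. The product `CC(=O)N1C(Cl)=CCN1C` holds a new five-membered ring with its two nitrogen atoms adjacent, and it carries no formal charge.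

On geometries from B3LYP-D3(BJ)/def2-SVP throughout: electronic energies in the gas phase, with barriers from the separated molecules. Between B3LYP-D3(BJ)/def2-SVP and ωB97M-V/def2-TZVP this step's barrier moves by +5.3 kcal/mol: from 7.9 kcal/mol to 13.2 kcal/mol. The class's own record, 53 steps computed alike: a median move of +4.9 kcal/mol, eight of ten from +4.2 kcal/mol to +6.0 kcal/mol: this step lies inside that span. What to allow for on a next step of this class computed alike: 1.1 kcal/mol around the barrier at B3LYP-D3(BJ)/def2-SVP with the class's median added, as in eight of ten or more of these steps. Held against this step: the sum, 12.8 kcal/mol, lies 0.4 kcal/mol from the barrier at ωB97M-V/def2-TZVP, 13.2 kcal/mol: inside the allowance.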